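Start with what the drawing shows. The reactant `C[C@@H]1OC[C@H](C)O1` is a five-membered ring with two oxygens, and the labelled form `C[C@H]1O[C@@H:7](C)[CH2:9][O:8]1` tells where the action is. C7 is a ring carbon that carries a methyl group and sits next to one ring oxygen. C9 is the ring methylene next to it, bonded to the other oxygen, O8, and it carries H9. Between the two oxygens lies a carbon with its own methyl group, which takes no part in the change.

The product `[CH-:9]=[O+:8][C@@H](C)O[CH2:7]C` is an open chain. The ring bond C7-C9 breaks. The bond C9-H9 breaks, and the new bond C7-H9 forms, so C7 ends as the methylene of an ethyl group on oxygen. C9 is left with one hydrogen and O8 as its only neighbours, drawn with a formal negative charge beside a positive one on O8. The three reacting atoms C7, C9 and H9 make a three-membered ring at the transition state.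

What would one expect from the structures alone? The forecaster reasoned that the reverse step is the insertion of a divalent carbon into a bond to hydrogen, which should need almost no push. The forward step would then have to climb close to the whole energy gap between ring and open chain. The forecaster argued that two bonds are given up and one is made, with help expected from the lone pair of O8 leaning on C9. From that balance the forecaster guessed the height of the barrier. The forecaster concluded that the transition state would be late. It reasoned that the carbon-carbon stretch would make up an opening stage and the hydrogen shift a second stage, both through one transition state. The two bonds to H9 were expected to change together, as a smooth hand-off.

Now follow the path. For the conventions, the level is B3LYP-D3(BJ)/def2-SVP in the gas phase and the energies are given in electronic energy, unless something else is named; a barrier is counted from the minimum at the reactant end of the path; the bond orders are of Wiberg's kind, in the IAO basis. The place to look on the way up is the gap between C7 and C9, and where H9 stands relative to both carbons: 23% into the stretch of the path in which the bonds change, the electronic energy at B3LYP-D3(BJ)/def2-SVP in the gas phase stands at 64.7 kcal/mol above the minimum at the reactant end of the path; C7-H9 is 1.97 Å long (bond order 0.04), C9-H9 is 1.10 Å long (0.90), C7-C9 is 2.23 Å long (0.71).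

Where does the top lie? On the calculated path the transition state comes at 43% of the stretch of the path in which the bonds change. The calculation gives an 80.5 kcal/mol barrier in electronic energy above the minimum at the reactant end of the path at B3LYP-D3(BJ)/def2-SVP in the gas phase. Beside it stands an 83.9 kcal/mol barrier in electronic energy above the minimum at the reactant end of the path at ωB97M-V/def2-TZVP//B3LYP-D3(BJ)/def2-SVP in the gas phase. On the height, the blind forecast of 80.0 kcal/mol for the barrier in electronic energy above the minimum at the reactant end of the path at B3LYP-D3(BJ)/def2-SVP in the gas phase came out 0.5 kcal/mol too low, which counts as a hit. On the position of the top, the blind forecast that the transition state would be late does not hold: judged by how far the bond changes have come, the transition state is central.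

How do the three bonds stand against one another at the top? The calculation says that C7-C9 is further along than C7-H9 at the transition state, and at the transition state, C9-H9 is less advanced than C7-C9. For the two bonds to H9, the blind forecast that the two bonds would change together along the path is left without a verdict here. On the shape of the route, the forecast that the path would run in two stages does not hold: the path has a single stage.

What remains is the product end, where the thing to check is whether H9 has settled on C7 and how wide the ring has opened: 100% into the stretch of the path in which the bonds change, the electronic energy at B3LYP-D3(BJ)/def2-SVP in the gas phase stands at 72.3 kcal/mol above the minimum at the reactant end of the path; C7-H9 is 1.11 Å long (bond order 0.89), C9-H9 is 1.99 Å long (0.06), C7-C9 is 2.82 Å long (0.04). At this level, the reverse step, from there back to the top, needs more of a push than the forecaster guessed.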